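Two bonds form in `C=C[N:2]=[N+:1]=[N-:6].C1CC[C:4](=[CH2:5])C1>>C=C[N:2]1[N:1]=[N:6][C:4]2(CCCC2)[CH2:5]1`: N2-C5 and N6-C4. No atom leaves either partner. N2-N1 drops to a single bond, and C5-C4 drops to a single bond.

The step drawn here, read from left to right, is a 1,3-dipolar cycloaddition of an azide to an alkene.

Read the azide `C=C[N:2]=[N+:1]=[N-:6]` from its substituted end. N2 carries the vinyl group and is joined to N1, the central nitrogen with the formal plus charge, and N1 is joined to N6, the terminal nitrogen with the formal minus charge. The two outer atoms of the chain, N2 and N6, are the ones that take up the new bonds. In the alkene `C1CC[C:4](=[CH2:5])C1`, C4 belongs to a ring of five carbons and holds the double bond to C5, a methylene end. C5 carries two hydrogens and C4 carries none.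

The product `C=C[N:2]1[N:1]=[N:6][C:4]2(CCCC2)[CH2:5]1` has a new ring of five atoms made up of N2, N1, N6, C4 and C5, and C4 is shared with the carbon ring. The methylene carbon C5 is bound to N2, which still carries the vinyl group, and the ring carbon C4 is bound to N6. The formal charges of the azide are gone from the drawing.

Energies and bond orders enter from here on. The level is B3LYP-D3(BJ)/def2-SVP in the gas phase and the energies are given in electronic energy, unless something else is named; a barrier is counted from the complex of the two partners. By bond order is meant the Wiberg bond order in the IAO basis, by charge the IAO charge.

Where on the path does the transition state stand? The transition state lies at 43% of the stretch of the path in which the bonds change.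

And how far have the bond changes come by then? Judged by how far the bond changes have come at the transition state, 34% on average (under 40% early, over 60% late), the transition state is early; the per cent of the stretch says where it lies on the way, which is another measure.

What separates N2 from C5 and N6 from C4 at that point, and at what energy? At 43% of the stretch of the path in which the bonds change the electronic energy at B3LYP-D3(BJ)/def2-SVP in the gas phase is 20.2 kcal/mol above the complex of the two partners, with N2-C5 at 2.16 Å (bond order 0.32), N6-C4 at 2.17 Å (0.34).

How high is the barrier? The calculation arrives at a barrier of 20.2 kcal/mol in electronic energy above the complex of the two partners at B3LYP-D3(BJ)/def2-SVP in the gas phase. Beside it stands a barrier of 25.6 kcal/mol in electronic energy above the complex of the two partners at ωB97M-V/def2-TZVP//B3LYP-D3(BJ)/def2-SVP in the gas phase.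

The path runs in one stage. The atoms to watch next are again N2, C5, N6 and C4.

How long are N2-C5 and N6-C4 near the far edge of the stretch, and what is the energy there? At 98% of the stretch of the path in which the bonds change the electronic energy at B3LYP-D3(BJ)/def2-SVP in the gas phase is 13.0 kcal/mol below the complex of the two partners, with N2-C5 at 1.59 Å (bond order 0.91), N6-C4 at 1.58 Å (0.91). The point at 98% of that stretch is not the path's end: its energy stands 10.2 kcal/mol above the minimum at the product end of the path. The step as a whole has a -23.2 kcal/mol reaction energy in electronic energy between the minima at the two ends of the path at B3LYP-D3(BJ)/def2-SVP in the gas phase.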